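Question: how high is the barrier, and what does the transition state look like, when two molecules of `[H]/N=C(/C)N` join head to tail into the four-membered ring `C[C@:3]1(N)[NH:6][C@@:1](C)(N)[NH:8]1`?

The forecaster thought at once of a union of two carbon-nitrogen double bonds across four centres, and it reasoned that such a union would be electronically disfavoured. A barrier above that of an ordinary nucleophilic addition was therefore expected. The forecaster argued that the amino group on each reacting carbon should push electron density into that carbon, and that this should add to the cost. The forecaster judged that the ring would be poorer in stabilisation than the two starting molecules, so the step was expected to run uphill or at best level. From that the forecaster concluded that the transition state should be late. The forecaster assumed that an evenly balanced four-centre arrangement would be the worst case electronically. It reasoned that the saddle point should be uneven although the two molecules are identical, with C1-N6 expected to be the shorter contact and N8-C3 expected to be the longer one.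

Now the structures as drawn. Each molecule has a carbon that bears a methyl group, an amino group and a doubly bonded imine nitrogen. To name the two, partner A is `[H]/N=C(/C)N`, which bears C1 and N8, and partner B is `[H]/N=C(/C)N`, which bears C3 and N6. The new bond C1-N6 forms between the carbon of one molecule and the imine nitrogen of the other. The new bond N8-C3 forms the other way round. C1-N8 drops to a single bond, and C3-N6 drops to a single bond. The four reacting atoms make up the ring of the transition state, and each ring carbon of the product keeps its methyl and amino groups.

The geometry comes next. For the saddle point the calculation gives lengths of 1.97 Å for C1-N6 and 1.97 Å for N8-C3 at the transition state, and along the path C1-N6 and N8-C3 change together. A word on terms: by bond order is meant the Wiberg bond order in the IAO basis, by charge the IAO charge, at B3LYP-D3(BJ)/def2-SVP. At the saddle point the calculation finds a C1-N6 bond order of 0.41 at the transition state and an N8-C3 bond order of 0.41. As for the progress of the ring closure, on average the two forming bonds stand at 43% of their change in bond order. The two old double bonds show a C1-N8 bond order of 1.21 and a C3-N6 bond order of 1.21. The shift of charge between the molecules comes out as a net charge of 0.00 e on partner A at the transition state.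

The energy remains, and its convention is this: unless something else is named, an energy here is an electronic energy at ωB97M-V/def2-TZVP on geometries from B3LYP-D3(BJ)/def2-SVP in the gas phase, and a barrier is counted from the separated molecules. The calculation gives a 48.1 kcal/mol barrier in electronic energy above the separated molecules at ωB97M-V/def2-TZVP//B3LYP-D3(BJ)/def2-SVP in the gas phase.

The verdicts follow item by item. On the barrier: the blind forecast of 42.0 kcal/mol for the barrier in electronic energy above the separated molecules at ωB97M-V/def2-TZVP//B3LYP-D3(BJ)/def2-SVP in the gas phase came out 6.1 kcal/mol too low. On the position of the saddle point: the blind forecast that the transition state would be late does not hold: the saddle point is central. On C1-N6: the blind forecast of 1.90 Å for C1-N6 at the transition state came out 0.07 Å too short, which counts as a hit. On N8-C3: the forecast of 2.20 Å for N8-C3 came out 0.23 Å too long.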